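`N/[CH:6]=[CH:9]\[C-:5]=[NH2+:7]`

Bonds first. C6-C5 forms. Nothing breaks outright. I start from `N/[CH:6]=[CH:9]\[C-:5]=[NH2+:7]` and must end at `N[CH:6]1[C:5]([NH2:7])=[CH:9]1`.

What does the chain look like as drawn? C6 carries an amino group and is double-bonded to C9. C9 is single-bonded to C5. C5 bears the formal negative charge and is double-bonded to N7, which bears the formal positive charge. So C6 and C5 are the two neighbours of C9.

Now I join them. C6-C5 closes, and the product has a ring made of C6, C5 and C9. The other bonds must rearrange around that. C6-C9 drops to a single bond. C5-C9 rises to a double bond. C5-N7 drops to a single bond. N7 ends as a plain amino group, and both formal charges are gone in the drawing. Good, the bookkeeping is done.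

At the saddle point the reacting atoms form a ring of three atoms. I accept that and move on.

The saddle point and the minima on both sides were optimised at B3LYP-D3(BJ)/def2-SVP. The other levels are single points on those structures. I need a convention before any energy: what follows is electronic energy at B3LYP-D3(BJ)/def2-SVP in the gas phase wherever nothing else is named, with each barrier counted from the minimum at the reactant end of the path.

My questions are these. How high is the climb out of the open chain? How does the number move when the dispersion term is left out? How does it move at the remaining level? I take the barriers first, in the order of the level names.

For the closure of the ring, keeping the structures of the saddle point and of the minima on both sides as B3LYP-D3(BJ)/def2-SVP gave them, the barrier in electronic energy above the minimum at the reactant end of the path in the gas phase is 33.6 kcal/mol at B3LYP-D3(BJ)/def2-SVP, 33.3 kcal/mol at B3LYP/def2-SVP and 33.2 kcal/mol at M06-2X/def2-TZVP.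

Next, where does the ring end up against the chain? At the geometry's own level I find a 12.9 kcal/mol reaction energy in electronic energy between the minima at the two ends of the path at B3LYP-D3(BJ)/def2-SVP in the gas phase. Leaving the dispersion term out, the calculation gives a 12.8 kcal/mol reaction energy in electronic energy between the minima at the two ends of the path at B3LYP/def2-SVP//B3LYP-D3(BJ)/def2-SVP in the gas phase. The remaining level returns a 6.7 kcal/mol reaction energy in electronic energy between the minima at the two ends of the path at M06-2X/def2-TZVP//B3LYP-D3(BJ)/def2-SVP in the gas phase.

Now the shifts of the barrier. On the dispersion term: at B3LYP-D3(BJ)/def2-SVP, in electronic energy, the D3(BJ) dispersion term moves the barrier, counted from the minimum at the reactant end of the path, by 0.3 kcal/mol, which counts as about the same. On the remaining level: set against B3LYP-D3(BJ)/def2-SVP, M06-2X/def2-TZVP//B3LYP-D3(BJ)/def2-SVP moves the barrier, counted from the minimum at the reactant end of the path, by 0.3 kcal/mol, which counts as about the same, both in electronic energy in the gas phase.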